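The bonds to be made and broken stand in the drawing itself, `Fc1ccc([C:7](=[O:3])[CH2:9][B:5]2OCCCO2)cc1>>Fc1ccc([C:7]([O:3][B:5]2OCCCO2)=[CH2:9])cc1`: B5-O3 forms and B5-C9 breaks. What else has to change for that? The boron leaves C9 and ends on O3, and the chain answers: C9-C7 rises to a double bond and C7-O3 drops to a single bond. The six-membered ring around boron, with its two oxygens and three carbons, stays as drawn, and the fluorophenyl group stays on C7. As drawn, from left to right, this step is a 1,3-shift of boron from carbon to oxygen in an alpha-boryl ketone.

What does any number here rest on? The saddle point and the minima on both sides were optimised at B3LYP-D3(BJ)/def2-SVP, and every other level below is a single point on those structures. Three things stay open. How high is the barrier at each level? What separates the two ends of the step at each level? And how far does each barrier lie from the value at the geometry's own level? One convention before any energy: the setting, unless another is named: electronic energy, B3LYP-D3(BJ)/def2-SVP, the gas phase, with a barrier measured from the reactant at its lowest located minimum.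

What does the geometry's own level say of the climb from the ketone to the saddle point? The calculation gives a 26.8 kcal/mol barrier at B3LYP-D3(BJ)/def2-SVP in the gas phase, in electronic energy, above the reactant at its lowest located minimum. A single point on those structures brings a 27.6 kcal/mol barrier at B3LYP-D3(BJ)/6-31G(d)//B3LYP-D3(BJ)/def2-SVP in the gas phase, in electronic energy, above the reactant at its lowest located minimum. A further single point yields a 26.5 kcal/mol barrier at M06-2X/6-311+G(d,p)//B3LYP-D3(BJ)/def2-SVP in the gas phase, in electronic energy, above the reactant at its lowest located minimum. Its partner with the other basis set comes to a 24.8 kcal/mol barrier at M06-2X/def2-TZVP//B3LYP-D3(BJ)/def2-SVP in the gas phase, in electronic energy, above the reactant at its lowest located minimum. The remaining level stands at a 26.4 kcal/mol barrier at ωB97X-D/def2-SVP//B3LYP-D3(BJ)/def2-SVP in the gas phase, in electronic energy, above the reactant at its lowest located minimum.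

Now the two ends of the step, the ketone and the product with boron on oxygen. The geometry's own level assigns them a -9.2 kcal/mol reaction energy at B3LYP-D3(BJ)/def2-SVP in the gas phase, in electronic energy, between the reactant and the product, each at its lowest located minimum. Next in the same order stands a -8.0 kcal/mol reaction energy at B3LYP-D3(BJ)/6-31G(d)//B3LYP-D3(BJ)/def2-SVP in the gas phase, in electronic energy, between the reactant and the product, each at its lowest located minimum. Then comes a -9.8 kcal/mol reaction energy at M06-2X/6-311+G(d,p)//B3LYP-D3(BJ)/def2-SVP in the gas phase, in electronic energy, between the reactant and the product, each at its lowest located minimum. Its partner brings a -12.2 kcal/mol reaction energy at M06-2X/def2-TZVP//B3LYP-D3(BJ)/def2-SVP in the gas phase, in electronic energy, between the reactant and the product, each at its lowest located minimum. The remaining level yields a -7.1 kcal/mol reaction energy at ωB97X-D/def2-SVP//B3LYP-D3(BJ)/def2-SVP in the gas phase, in electronic energy, between the reactant and the product, each at its lowest located minimum.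

How far does each barrier stand from the value at the geometry's own level? Taken in the same order, in electronic energy in the gas phase, the change from B3LYP-D3(BJ)/def2-SVP to B3LYP-D3(BJ)/6-31G(d)//B3LYP-D3(BJ)/def2-SVP moves the barrier, counted from the reactant at its lowest located minimum, by 0.8 kcal/mol: the two values count as about the same. Next, in electronic energy in the gas phase, the change from B3LYP-D3(BJ)/def2-SVP to M06-2X/6-311+G(d,p)//B3LYP-D3(BJ)/def2-SVP moves the barrier, counted from the reactant at its lowest located minimum, by 0.3 kcal/mol: the two values count as about the same. Then, in electronic energy in the gas phase, the change from B3LYP-D3(BJ)/def2-SVP to M06-2X/def2-TZVP//B3LYP-D3(BJ)/def2-SVP lowers the barrier, counted from the reactant at its lowest located minimum, by 2.0 kcal/mol. The remaining level closes the count: in electronic energy in the gas phase, the change from B3LYP-D3(BJ)/def2-SVP to ωB97X-D/def2-SVP//B3LYP-D3(BJ)/def2-SVP moves the barrier, counted from the reactant at its lowest located minimum, by 0.4 kcal/mol: the two values count as about the same.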